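`C[C:1]1=[C:7](c2ccco2)[C@H:5]2CC[C@@H:6]1[C:3]2=[O:2]>>C[C:1]1=[CH:6]CC[CH:5]=[C:7]1c1ccco1.[C-:3]#[O+:2]`

`C[C:1]1=[C:7](c2cccc(F)c2)[C@@H:5]2CC[C@H:6]1[C:3]2=[O:2]>>C[C:1]1=[CH:6]CC[CH:5]=[C:7]1c1cccc(F)c1.[C-:3]#[O+:2]`

The two reactions shown share their class: either one, taken from left to right as drawn, is a cheletropic loss of carbon monoxide from a cyclic ketone to a diene.

One change separates the two structures: the group on C7. The 2-furyl member has a furan ring there, joined through the ring carbon next to its oxygen. The 3-fluorophenyl member has a benzene ring, with fluorine meta to the point of attachment.

Left-hand side, both members: one bicyclic ketone. Its six-membered carbon ring runs C1, C7, C5, two methylene groups, C6, with a double bond between C1 and C7 and a methyl group on C1. C3, the carbonyl carbon bearing O2, bridges C5 and C6 across that ring.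

Right-hand side, both members: two molecules. One is the six-membered ring, now a diene, and the other is carbon monoxide, made of C3 and O2.

Between the two sides, C5-C3 breaks and C6-C3 breaks. C5-C7 rises to a double bond, and C1-C6 rises to a double bond. C7-C1 drops to a single bond. C3-O2 rises to a triple bond.

The changed group sits on C7 on both sides, directly on an atom whose bonds change. It is double-bonded to C1 on the left and to C5 on the right. That puts the group next to C1 and C5, and further off from C6 and C3.

A reaction energy is, for both members, the difference between the separate, relaxed molecules of the two sides, left-hand side subtracted from right-hand side; a difference of 1.0 kcal/mol or less is too close to call; above that, the lower reaction energy is the more negative or less positive one; the reaction energies compared are electronic ones, for the gas phase; the four numbers rest on the structures optimised at B3LYP-D3(BJ)/def2-SVP.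

At B3LYP-D3(BJ)/def2-SVP the reaction energy of the 2-furyl member is 15.8 kcal/mol and that of the 3-fluorophenyl member 14.1 kcal/mol, so that the 3-fluorophenyl member lies 1.7 kcal/mol lower.

The 2-furyl member has a reaction energy of 9.8 kcal/mol at B3LYP-D3(BJ)/def2-TZVP, the 3-fluorophenyl member one of 8.1 kcal/mol; the two differ by 1.7 kcal/mol, with the 3-fluorophenyl member the lower.

The difference, the 3-fluorophenyl member's reaction energy less the 2-furyl member's, is itself a reaction energy: that of a formal exchange, the 3-fluorophenyl member's reaction run forwards and the 2-furyl member's run backwards.

The 2-furyl member's reaction energy shifts by -6.0 kcal/mol between B3LYP-D3(BJ)/def2-SVP and B3LYP-D3(BJ)/def2-TZVP; the 3-fluorophenyl member's shifts by -6.0 kcal/mol: the difference stays at -1.7 kcal/mol, the same to the tenth.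

From 264 reactions of this class 320 pairs were formed and counted: a pair's difference changes by a median of 0.3 kcal/mol, against 6.2 kcal/mol for a reaction energy alone, both as sizes; in eight pairs out of ten the change is 0.7 kcal/mol or less; ranking is possible at B3LYP-D3(BJ)/def2-SVP for 192 pairs: at B3LYP-D3(BJ)/def2-TZVP the ranking comes out the same in 162, opposite in 1, too close to call in 29; this pair is one of the pairs counted for the class.

On a further pair from this class, take the difference as it stands at B3LYP-D3(BJ)/def2-SVP and use that value at B3LYP-D3(BJ)/def2-TZVP: eight pairs out of ten stay within 0.7 kcal/mol; the lower member stays the lower in 162 of 192 pairs that can be ranked; one reaction energy alone shifts by 6.2 kcal/mol in the median, at least double the 0.3 kcal/mol of a difference; the counts compare one setting with the other and give no verdict on either level.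

In this pair the difference is the same to the tenth at both settings, within the rule's 0.7 kcal/mol; the 3-fluorophenyl member stays the lower member, at B3LYP-D3(BJ)/def2-SVP and at B3LYP-D3(BJ)/def2-TZVP.

How often such an estimate holds was counted on some computed cases of the class; for further cases it may hold less often.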